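Let us begin with what the two paths share. You have the same two molecules in front of you on both, `Br[C:4]#[N+:1][O-:8]` and `C[C:9](C)=[CH:3]c1ccccc1F`. Read the labels with me. In the bromine compound a chain of three atoms runs from C4 through N1 to O8: C4 carries the bromine, N1 bears a formal positive charge and O8 a formal negative one. In the other molecule C9 carries two methyl groups, C3 carries one hydrogen and a benzene ring with fluorine on the ring carbon next to the point of attachment, and a double bond joins C9 and C3.

What has to happen? The two ends of the chain, C4 and O8, have to bond to the two ends of the double bond. Two new bonds form, a ring of five atoms closes, and C3-C9 drops to a single bond. C4-N1 is drawn triple in the reactant and double in the product. All of this is common ground.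

Where, then, is the fork? It lies in which end meets which. C4 can meet C3, and then O8 has to meet C9: `Br[C:4]#[N+:1][O-:8].C[C:9](C)=[CH:3]c1ccccc1F>>C[C:9]1(C)[O:8][N:1]=[C:4](Br)[C@@H:3]1c1ccccc1F`. On this methyl-bearing carbon at oxygen path, C4-C3 and O8-C9 are the new bonds. Or C4 can meet C9, and then O8 has to meet C3: `Br[C:4]#[N+:1][O-:8].C[C:9](C)=[CH:3]c1ccccc1F>>C[C:9]1(C)[C:4](Br)=[N:1][O:8][C@@H:3]1c1ccccc1F`. On this methyl-bearing carbon at carbon path, C4-C9 and O8-C3 are the new bonds. The atoms are the same and the ring size is the same, yet the products differ: C9, with its two methyl groups, stands next to O8 in one ring and next to C4 in the other.

That leaves you with three questions. How far have the new bonds come at each transition state? How high is each barrier? And what differs between the two transition states?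

Take the new bonds to begin with. You follow them by their bond orders, and charges are IAO charges and bond orders are Wiberg bond orders in the IAO basis, at B3LYP-D3(BJ)/def2-SVP. On the one path, C4-C3 has made 25% of its change in bond order at the transition state of the methyl-bearing carbon at oxygen path, and O8-C9 has made 19% of its change in bond order. Now the rival: C4-C9 has made 26% of its change in bond order at the transition state of the methyl-bearing carbon at carbon path, and O8-C3 has made 19% of its change in bond order. Where does that put the two saddle points on the way from reactants to products? The transition state is early in both paths.

Now for the energies. Unless something else is named, an energy here is an electronic energy at ωB97M-V/def2-TZVP on geometries from B3LYP-D3(BJ)/def2-SVP in the gas phase and a barrier is counted from the separated molecules. How high is each barrier, then? In the calculation, going from the methyl-bearing carbon at oxygen path to the methyl-bearing carbon at carbon path raises the barrier in electronic energy above the separated molecules at ωB97M-V/def2-TZVP//B3LYP-D3(BJ)/def2-SVP in the gas phase by 3.6 kcal/mol, from 9.3 kcal/mol to 12.9 kcal/mol. And the verdict on the fork? The methyl-bearing carbon at oxygen path is favoured over the methyl-bearing carbon at carbon path, of the paths computed.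

What differs between the two transition states? Start at the chain. What does C4 carry on the two paths? The charge on C4 at the transition state of the methyl-bearing carbon at oxygen path, -0.12 e, is more positive than that at the transition state of the methyl-bearing carbon at carbon path, -0.15 e. And O8, at the other end of the chain? The charge on O8 at the transition state of the methyl-bearing carbon at oxygen path, -0.34 e, is more negative than that at the transition state of the methyl-bearing carbon at carbon path, -0.30 e. Now turn to the two carbons of the old double bond. The optimised structure on the one side has C3 with a charge of -0.17 e at the transition state of the methyl-bearing carbon at oxygen path and C9 with a charge of 0.09 e. The structure on the other side has C3 with a charge of -0.12 e at the transition state of the methyl-bearing carbon at carbon path and C9 with a charge of 0.04 e.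

What about the two rings once closed, `CC1(C)ON=C(Br)[C@@H]1c1ccccc1F` and `CC1(C)C(Br)=NO[C@@H]1c1ccccc1F`? The reaction energy in electronic energy between the separate, relaxed molecules of the two sides at ωB97M-V/def2-TZVP//B3LYP-D3(BJ)/def2-SVP in the gas phase on the methyl-bearing carbon at oxygen path, -60.9 kcal/mol, is lower than that on the methyl-bearing carbon at carbon path, -58.2 kcal/mol. Finally, one more look at the two barriers: the barrier in electronic energy above the separated molecules at B3LYP-D3(BJ)/def2-SVP in the gas phase on the methyl-bearing carbon at carbon path, 6.8 kcal/mol, is higher than that on the methyl-bearing carbon at oxygen path, 4.3 kcal/mol.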